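What sits on the reacting atoms of `N#Cc1cccc(/[CH:2]=[CH:8]\[CH2:3][O:1][C:9]#[N:4])c1>>N#Cc1cccc([C@H:2]([N:4]=[C:9]=[O:1])[CH:8]=[CH2:3])c1`? C2 carries the aryl ring with its cyano group, and a double bond joins C2 to C8. C3 is a methylene carbon bonded to C8. It also holds O1, which is joined to C9, and C9 is triple-bonded to N4.

Which bonds change? N4-C2 forms and O1-C3 breaks. C8-C2 drops to a single bond, and C3-C8 rises to a double bond. C9-O1 rises to a double bond, and N4 is doubly bonded to C9 in the product. At the transition state the reacting atoms form a ring of six atoms. As drawn, from left to right, this step is a [3,3]-sigmatropic rearrangement of an allylic cyanate or thiocyanate to an isocyanate or isothiocyanate.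

What could be foreseen from the structures? The forecaster reasoned that the aryl ring would stabilise partial positive character on C2 as the oxygen left. It thought the cyano group, meta to C2, would raise the barrier only a little. The forecaster reasoned that the cyanate group was a high-energy isomer of the isocyanate group. It argued that the new carbon-nitrogen bond would be stronger than the carbon-oxygen bond lost. The terminal vinyl group was expected to offset part of that gain, but the net reaction should still run clearly downhill.

How high is the barrier? Energies are given in electronic energy at ωB97M-V/def2-TZVP//B3LYP-D3(BJ)/def2-SVP in the gas phase and a barrier is counted from the reactant at its lowest located minimum, unless something else is named. The calculation finds a 19.6 kcal/mol barrier at ωB97M-V/def2-TZVP//B3LYP-D3(BJ)/def2-SVP in the gas phase, in electronic energy, above the reactant at its lowest located minimum. The blind forecast of 22.0 kcal/mol for the barrier in electronic energy above the reactant at its lowest located minimum at ωB97M-V/def2-TZVP//B3LYP-D3(BJ)/def2-SVP in the gas phase proved 2.4 kcal/mol too high.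

What does the choice of level do to that figure? One set of structures, the saddle point and the minima on both sides as optimised at B3LYP-D3(BJ)/def2-SVP, gives a barrier in electronic energy above the reactant at its lowest located minimum in the gas phase of 14.9 kcal/mol at B3LYP-D3(BJ)/def2-SVP, 12.7 kcal/mol at B3LYP-D3(BJ)/def2-TZVP, 16.6 kcal/mol at PBE0-D3(BJ)/def2-TZVP, 22.0 kcal/mol at ωB97X-D/def2-SVP and 19.6 kcal/mol at ωB97M-V/def2-TZVP. Set beside the geometry's own level, from B3LYP-D3(BJ)/def2-SVP to B3LYP-D3(BJ)/def2-TZVP//B3LYP-D3(BJ)/def2-SVP the barrier, counted from the reactant at its lowest located minimum, falls by 2.2 kcal/mol; both barriers are in electronic energy in the gas phase. In the opposite direction, from B3LYP-D3(BJ)/def2-SVP to PBE0-D3(BJ)/def2-TZVP//B3LYP-D3(BJ)/def2-SVP the barrier, counted from the reactant at its lowest located minimum, rises by 1.7 kcal/mol; both barriers are in electronic energy in the gas phase. Likewise, from B3LYP-D3(BJ)/def2-SVP to ωB97X-D/def2-SVP//B3LYP-D3(BJ)/def2-SVP the barrier, counted from the reactant at its lowest located minimum, rises by 7.1 kcal/mol; both barriers are in electronic energy in the gas phase.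

And the medium? Two continuum models of each solvent were applied. For toluene, at B3LYP-D3(BJ)/def2-SVP, in electronic energy, a conductor-like polarizable continuum model of toluene in place of the gas phase moves the barrier, counted from the reactant at its lowest located minimum, by 0.6 kcal/mol: the two values count as about the same. Again for toluene, at B3LYP-D3(BJ)/def2-SVP, in electronic energy, the SMD (solvation model based on density) continuum model of toluene in place of the gas phase moves the barrier, counted from the reactant at its lowest located minimum, by 0.8 kcal/mol: the two values count as about the same. For acetonitrile, at B3LYP-D3(BJ)/def2-SVP, in electronic energy, a conductor-like polarizable continuum model of acetonitrile in place of the gas phase lowers the barrier, counted from the reactant at its lowest located minimum, by 1.2 kcal/mol. Again for acetonitrile, at B3LYP-D3(BJ)/def2-SVP, in electronic energy, the SMD (solvation model based on density) continuum model of acetonitrile in place of the gas phase lowers the barrier, counted from the reactant at its lowest located minimum, by 1.5 kcal/mol.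

Where does the step lead? The step has a reaction energy of -25.3 kcal/mol at ωB97M-V/def2-TZVP//B3LYP-D3(BJ)/def2-SVP in the gas phase, in electronic energy, between the reactant and the product, each at its lowest located minimum. The path has a reaction energy of -25.1 kcal/mol at ωB97M-V/def2-TZVP//B3LYP-D3(BJ)/def2-SVP in the gas phase, in electronic energy, between the minima at the two ends of the path. The same path shows a reaction energy of -28.5 kcal/mol at B3LYP-D3(BJ)/def2-SVP in the gas phase, in electronic energy, between the minima at the two ends of the path. The blind forecast of -20.0 kcal/mol for the reaction energy in electronic energy between the reactant and the product, each at its lowest located minimum at ωB97M-V/def2-TZVP//B3LYP-D3(BJ)/def2-SVP in the gas phase proved 5.3 kcal/mol too high.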